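In `Cl[C:5]#[N+:1][O-:7].N#CCOC(=O)[CH:8]=[CH2:2]>>N#CCOC(=O)[C@@H:8]1[C:5](Cl)=[N:1][O:7][CH2:2]1`, a chlorine atom sits on C5 of the one partner and an ester group sits on C8 of the other, while C2 is a methylene end that bears two hydrogens and no other group. The step drawn here, read from left to right, is a 1,3-dipolar cycloaddition of a nitrile oxide to an alkene.

The nitrile oxide `[O-:7][N+:1]#[C:5]Cl` is a chain of four atoms: chlorine, C5, N1, O7. C5 is joined to N1 by a triple bond, N1 carries a formal positive charge, and O7, joined to N1 by a single bond, carries a formal negative charge. The alkene `[CH2:2]=[CH:8]C(=O)OCC#N` has its double bond between C8 and C2. C8 bears one hydrogen and the carbonyl carbon of the ester group. The ester oxygen carries a methylene carbon, and that carbon ends in a cyano group. Three atoms separate the cyano carbon from C8: the carbonyl carbon, the ester oxygen and the methylene carbon. The two partners hold two carbon-nitrogen triple bonds between them, and C5-N1 is the one that the reaction changes; the cyano group and the ester group stand unchanged on both sides of the drawing.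

Two bonds form: C5-C8 joins the carbon of the nitrile oxide to the substituted alkene carbon, and O7-C2 joins the oxygen to the methylene end. C5-N1 drops to a double bond and C8-C2 drops to a single bond. The product `N#CCOC(=O)[C@H:8]1[CH2:2][O:7][N:1]=[C:5]1Cl` holds a new ring that runs C8, C5, N1, O7, C2 and back to C8. In that ring C5 keeps its chlorine, N1 and O7 carry no formal charge, and C8, which still bears its hydrogen and the ester group, is drawn with a defined configuration.

Geometries from B3LYP-D3(BJ)/def2-SVP; on them electronic energies in the gas phase, barriers from the complex of the two partners. The two molecules first bind to a complex that lies 8.2 kcal/mol below them at B3LYP-D3(BJ)/def2-SVP; from the separated molecules the saddle point stands at 1.4 kcal/mol: the barriers here count from the complex, where the climb starts. Keep basis-set superposition in mind: with a double-zeta basis, partners that sit close use each other's basis functions, so the complex and the saddle point both come out a few kcal/mol too low relative to the separated molecules. This step's barrier is 9.6 kcal/mol at B3LYP-D3(BJ)/def2-SVP and 12.2 kcal/mol at ωB97M-V/def2-TZVP: it moves by +2.6 kcal/mol. Of its class 1,474 steps are computed alike: for them that move has a median of +2.7 kcal/mol, and eight of ten lie between +1.7 kcal/mol and +3.5 kcal/mol: this step lies inside that span. Add the class's median to a barrier at B3LYP-D3(BJ)/def2-SVP: in eight of ten or more of these steps the sum lay within 1.0 kcal/mol of the barrier at ωB97M-V/def2-TZVP; on a next step of the class allow for as much. This step's own sum, 12.3 kcal/mol, misses its barrier at ωB97M-V/def2-TZVP by 0.1 kcal/mol: within the allowance; without the median added the miss is 2.6 kcal/mol; this step is one of the 1,474 steps counted.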